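How does this nitrile oxide line up on the methylcyclopropene, and what does each way of lining up come to?

Let us begin with the drawings, since they already tell us a good deal. Take `Clc1cccc([C:6]#[N+:8][O-:3])c1`. Its reacting chain runs C6, N8, O3. C6 carries the chlorophenyl ring, N8 stands in the middle with a formal positive charge, and O3 is the end atom, with a formal negative charge and no other group on it. Now take `C[C:9]1=[CH:7]C1`. This is a ring of three carbons with one double bond, and that double bond joins C9 and C7. C9 is bonded to the methyl group, to C7 and to the methylene carbon of the ring. C7 carries a hydrogen.

Each partner has two reacting ends, so there are two ways to pair them. Read the labels with care here, as C7 and C9 swap partners from one path to the other. In the first pairing C6 meets the methyl-bearing C9 and O3 meets C7. C6-C9 and O3-C7 are the new bonds, the product is `C[C@@:9]12C[C@@H:7]1[O:3][N:8]=[C:6]2c1cccc(Cl)c1`, and we call this the methyl-bearing carbon at carbon path. In the second pairing C6 meets C7 and O3 meets C9. C6-C7 and O3-C9 are the new bonds, the product is `C[C@@]12C[C@@H]1C(c1cccc(Cl)c1)=NO2`, and we call this the methyl-bearing carbon at oxygen path. With atom labels, the two changes are `Clc1cccc([C:6]#[N+:8][O-:3])c1.C[C:9]1=[CH:7]C1>>C[C@@:9]12C[C@@H:7]1[O:3][N:8]=[C:6]2c1cccc(Cl)c1` and `Clc1cccc([C:6]#[N+:8][O-:3])c1.C[C:9]1=[CH:7]C1>>C[C@@:9]12C[C@@H:7]1[C:6](c1cccc(Cl)c1)=[N:8][O:3]2`. On both paths the double bond between C7 and C9 drops to a single bond, and the triple bond between C6 and N8 drops to a double bond. In both, the reacting atoms form a ring of five atoms at the transition state. Each product keeps the ring of three carbons, now fused to a new ring of five atoms.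

What could one say from the structures alone? The forecaster reasoned that C6 would be the electrophilic end of the chain and would seek the alkene carbon with the larger coefficient in the filled orbital. It judged that this carbon would be C7. The forecaster argued that the aryl ring on C6 and the methyl group on C9 would be pushed toward each other if those two carbons met. It reasoned that the bare O3 at C9 would avoid this. The forecaster expected that the methyl-bearing carbon at oxygen path would have the lower barrier, and it guessed at the size of the gap as well.

Barriers are counted from the separated molecules; unless something else is named they are given in electronic energy, in the gas phase, at ωB97M-V/def2-TZVP//B3LYP-D3(BJ)/def2-SVP. On the ordering of the two barriers, the blind forecast that the methyl-bearing carbon at oxygen path would have the lower barrier holds: the barrier in electronic energy above the separated molecules at ωB97M-V/def2-TZVP//B3LYP-D3(BJ)/def2-SVP in the gas phase on the methyl-bearing carbon at oxygen path, 9.5 kcal/mol, is lower than that on the methyl-bearing carbon at carbon path, 11.7 kcal/mol. The blind forecast of 2.5 kcal/mol for the gap by which the methyl-bearing carbon at oxygen path would lie below the other, both barriers taken in electronic energy above the separated molecules at ωB97M-V/def2-TZVP//B3LYP-D3(BJ)/def2-SVP in the gas phase, came out 0.3 kcal/mol too large, which counts as a hit. The methyl-bearing carbon at oxygen path is favoured over the methyl-bearing carbon at carbon path, of the paths computed. Between the two saddle points, the barrier in electronic energy above the separated molecules at ωB97M-V/def2-TZVP//B3LYP-D3(BJ)/def2-SVP in the gas phase of the methyl-bearing carbon at oxygen path lies 2.2 kcal/mol below that of the methyl-bearing carbon at carbon path.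

Now we can look at how those two saddle points are built. By bond order is meant the Wiberg bond order in the IAO basis, by charge the IAO charge, at B3LYP-D3(BJ)/def2-SVP. Start with the pair of new bonds on the methyl-bearing carbon at carbon path. C6-C9 has made 23% of its change in bond order at the transition state of the methyl-bearing carbon at carbon path, and O3-C7 has made 19% of its change in bond order. The methyl-bearing carbon at oxygen path has its own pair. C6-C7 has made 22% of its change in bond order at the transition state of the methyl-bearing carbon at oxygen path, and O3-C9 has made 16% of its change in bond order. The transition state is early in both paths.

What about the two ends of the chain, C6 and O3? The two paths are about the same in the charge on C6 and the charge on O3, all at the transition state. The contrast lies on the two ring carbons of the double bond. One saddle point has C9 with a charge of -0.02 e at the transition state of the methyl-bearing carbon at carbon path and C7 with a charge of -0.13 e. The other has C7 with a charge of -0.20 e at the transition state of the methyl-bearing carbon at oxygen path and C9 with a charge of 0.06 e.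

Then there are the two products. Here the reaction energy in electronic energy between the separate, relaxed molecules of the two sides at ωB97M-V/def2-TZVP//B3LYP-D3(BJ)/def2-SVP in the gas phase on the methyl-bearing carbon at carbon path, -73.1 kcal/mol, is higher than that on the methyl-bearing carbon at oxygen path, -76.2 kcal/mol. One comparison remains for the two saddle points: the barrier in electronic energy above the separated molecules at B3LYP-D3(BJ)/def2-SVP in the gas phase on the methyl-bearing carbon at oxygen path, 5.5 kcal/mol, is lower than that on the methyl-bearing carbon at carbon path, 7.7 kcal/mol.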